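Which groups sit on or next to the reacting atoms in `CO[C:4](=[S:2])[O:9][c:8]1ccc(Cl)cc1>>CO[C:4]([S:2][c:8]1ccc(Cl)cc1)=[O:9]`?

As drawn, from left to right, this step is a 1,3 shift of an aryl group from oxygen to sulfur in O-aryl thiono compounds.

What does the reactant hold? It is a thionocarbonate ester. C4 carries a methoxy group, a double bond to S2 and a single bond to O9. O9 links C4 to C8, a ring carbon of a para-chlorophenyl group, and the chlorine stands on the ring carbon opposite C8. S2 has C4 as its one bonded partner, and C4 and O9 lie between S2 and C8.

What does the product hold? The product `CO[C:4](=[O:9])[S:2][c:8]1ccc(Cl)cc1` is an isomer of the reactant, a thiolcarbonate ester. C4 carries the methoxy group, a double bond to O9 and a single bond to S2. S2 now links C4 to C8 of the para-chlorophenyl ring. O9 has C4 as its one bonded partner, and C4 and S2 lie between O9 and C8.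

Which bonds are new, and which are gone? C8-S2 is the new bond on the product side, and C8-O9 is gone. O9-C4 rises to a double bond, and C4-S2 drops to a single bond.

What else sits at the reacting atoms? C8 has two ring carbons as neighbours, each bearing a hydrogen. The methyl of the methoxy group is joined to C4 through its oxygen.

The energies are electronic, in the gas phase; one set of geometries, optimised at B3LYP-D3(BJ)/def2-SVP, serves both levels; each reaction energy is taken between the reactant and the product, each at its lowest located minimum.

This step's reaction energy is -13.7 kcal/mol at M06-2X/def2-TZVP and -15.0 kcal/mol at ωB97M-V/def2-TZVP; that is a shift of -1.3 kcal/mol.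

Among the 253 steps counted for this class, the shift has a median of -1.2 kcal/mol, eight of ten from -1.5 kcal/mol to -1.1 kcal/mol; this step is not among those counted; it lies inside that span.

For a further step of this class, take 1.2 kcal/mol off its reaction energy at M06-2X/def2-TZVP to estimate the one at ωB97M-V/def2-TZVP; 0.3 kcal/mol is the margin (how far that span reaches from its median); such a margin covers the move from one level to the other and says nothing of the error left at the second.

For this step the rule yields -13.7 kcal/mol less 1.2 kcal/mol, that is -14.9 kcal/mol; at ωB97M-V/def2-TZVP the calculation gives -15.0 kcal/mol; the difference, 0.1 kcal/mol, is inside the margin; the rule aside, 1.3 kcal/mol separates the value at M06-2X/def2-TZVP from the value at ωB97M-V/def2-TZVP.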